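Consider the reactant end of the path, where both molecules stand as drawn and each reacting bond is still the double bond of its own molecule: `C/[N:3]=[CH:1]\C.C/[N:9]=[CH:4]/N>>C[N:3]1[C@@H:1](C)[N:9](C)[C@H:4]1N`. The first reactant, `C/[N:3]=[CH:1]\C`, carries a double bond between C1 and N3, with a methyl group on each of these two atoms. The second, `C/[N:9]=[CH:4]/N`, carries its double bond between C4 and N9; N9 bears a methyl group and C4 an amino group. The product as drawn contains a four-membered ring of alternating carbon and nitrogen atoms. Read around that ring, the sequence is N3, C1, N9, C4, with the methyl group of C1 and the amino group of C4 as the two substituents on carbon, and a methyl group on each nitrogen. C1 and C4 are the two stereocentres of the product as drawn. Two bonds form, C4-N3 and N9-C1. C4-N9 drops to a single bond, and C1-N3 drops to a single bond. Each new bond joins a nitrogen of one reactant to a carbon of the other. Along the path the bonds change in one stage.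

Two conventions apply from here on. The level is B3LYP-D3(BJ)/def2-SVP in the gas phase and the energies are given in electronic energy, unless something else is named; a barrier is counted from the complex of the two partners. Further, by bond order is meant the Wiberg bond order in the IAO basis.

The atoms to watch are the pairs C4 with N3 and N9 with C1. At 4% of the stretch of the path in which the bonds change the electronic energy at B3LYP-D3(BJ)/def2-SVP in the gas phase is 35.3 kcal/mol above the complex of the two partners, with C4-N3 at 2.31 Å (bond order 0.06), N9-C1 at 2.25 Å (0.06).

Where on the path does the transition state lie? The transition state comes at 38% of the stretch of the path in which the bonds change, and judged by how far the bond changes have come, the transition state is early. What do C4 with N3 and N9 with C1 show at that point? At 38% of the stretch of the path in which the bonds change the electronic energy at B3LYP-D3(BJ)/def2-SVP in the gas phase is 54.7 kcal/mol above the complex of the two partners, with C4-N3 at 2.08 Å (bond order 0.33), N9-C1 at 1.98 Å (0.39).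

How high does the transition state stand? The calculation gives a barrier of 54.7 kcal/mol in electronic energy above the complex of the two partners at B3LYP-D3(BJ)/def2-SVP in the gas phase. Beside it stands a barrier of 56.4 kcal/mol in electronic energy above the complex of the two partners at ωB97M-V/def2-TZVP//B3LYP-D3(BJ)/def2-SVP in the gas phase.

What do the pairs C4 with N3 and N9 with C1 show at the last point followed here? At 78% of the stretch of the path in which the bonds change the electronic energy at B3LYP-D3(BJ)/def2-SVP in the gas phase is 26.7 kcal/mol above the complex of the two partners, with C4-N3 at 1.79 Å (bond order 0.75), N9-C1 at 1.66 Å (0.86). At 78% of that stretch the path is not yet at its end: the energy there lies 22.8 kcal/mol above the minimum at the product end of the path. The calculation finds a 3.9 kcal/mol reaction energy in electronic energy between the minima at the two ends of the path at B3LYP-D3(BJ)/def2-SVP in the gas phase.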